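Take `[CH2:4]=[CH:6][CH:1]=[CH2:5].[CH2:7]=[S:3]>>[CH2:4]1[CH:6]=[CH:1][CH2:5][S:3][CH2:7]1` and read what sits at the reacting atoms: C4 and C5, the two ends of the diene `[CH2:4]=[CH:6][CH:1]=[CH2:5]`, are methylene ends with two hydrogens each, and the inner carbons C6 and C1 bear one hydrogen each. The step drawn here, read from left to right, is a hetero-Diels-Alder reaction of a diene with a thiocarbonyl compound. What is the other molecule? You are looking at `[CH2:7]=[S:3]`, in which the methylene carbon C7 is double-bonded to S3, and S3 carries no hydrogen. And on the product side? You have one molecule, `[CH:6]1=[CH:1][CH2:5][S:3][CH2:7][CH2:4]1`, a six-membered ring with one sulfur atom and one carbon-carbon double bond. Which bonds are new? Two bonds form, C4-C7 and C5-S3, and each joins the two reactants. What becomes of the three double bonds on the reactant side? C7-S3 drops to a single bond, C4-C6 drops to a single bond, and C1-C5 drops to a single bond. The one double bond of the product is new as well: C6-C1 rises to a double bond. Geometries, harmonic frequencies and energies are all computed at B3LYP-D3(BJ)/def2-SVP in the gas phase; for both reaction energies the reactant side's energy is taken off the product side's: a difference between the separate, relaxed molecules of the two sides; the class is one in which two molecules become one. This step has an electronic reaction energy of -46.4 kcal/mol; with zero-point energy it stands at -40.9 kcal/mol: a correction of +5.5 kcal/mol. The correction is a change in zero-point energy, the energy that every vibration keeps even at absolute zero: where two molecules join, part of their translation and rotation turns into new vibrations, which add to the product side's zero-point energy. Whatever the class, over 30,156 computed steps in which two molecules become one, the largest with 28 non-hydrogen atoms, the corrections centre on a median of +4.5 kcal/mol, with four in five between +3.4 kcal/mol and +5.6 kcal/mol; for a similar step of a class not counted here the rule by the count of molecules says: add 4.5 kcal/mol to its electronic reaction energy; margin 1.1 kcal/mol. That margin comes from the classes counted, most of them cycloadditions, and holds less often outside them. Taken by itself, this class has 160 counted steps with a median correction of +3.9 kcal/mol, and +3.1 kcal/mol to +4.7 kcal/mol holds four in five; the step told here stands over that range. The class's rule gives a further step's reaction energy with zero-point energy as its electronic reaction energy plus 3.9 kcal/mol, and its margin is 0.8 kcal/mol, that range's farthest reach from its median, which covers at least four in five of the counted steps; the margins told here describe the correction's spread, not the reaction energy's accuracy. On this step, by the count of molecules alone, -46.4 kcal/mol plus 4.5 kcal/mol gives -41.9 kcal/mol, which lies 1.0 kcal/mol from the computed -40.9 kcal/mol: inside the count's margin of 1.1 kcal/mol. By the class's median, -46.4 kcal/mol plus 3.9 kcal/mol, the estimate for this step is -42.5 kcal/mol: a gap of 1.6 kcal/mol to the computed -40.9 kcal/mol, outside the class's margin of 0.8 kcal/mol; on this step the rule by the count of molecules is the closer of the two.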